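Both reactions start from the same ring, `CO[c:9]1[cH:6][cH:4]o[cH:2]1`, which carries a methoxy group on C9, next to the reacting atom C2. In one reaction its partner is the aldehyde `O=CC(F)F`, and the whole change is drawn as `CO[c:9]1[cH:6][cH:4]o[cH:2]1.FC(F)[CH:8]=[O:7]>>CO[C:9]1=[CH:6][C@@H:4]2O[C@H:2]1[O:7][C@H:8]2C(F)F`. In the other reaction the partner is `[O:7]=[CH:8]c1ccccc1Cl`. Two bonds form, C4-C8 and C2-O7, and the reacting atoms make a ring of six atoms in the exo transition state. The one change sits on C8, which bears a difluoromethyl group in one member and a 2-chlorophenyl group in the other. C8 is itself a reacting atom, the carbonyl carbon that bonds to C4.

What should this group do to the barrier? The forecaster reasoned that the difluoromethyl group would pull electron density from the carbonyl and make C8 a better electrophile for C4. The forecaster expected that group to lower the acceptor orbital as well. The forecaster thought that the aryl ring of the other aldehyde would be conjugated with the carbonyl, and it reasoned, mistakenly, that this conjugation would raise the acceptor orbital, which such conjugation in fact lowers. The loss of that conjugation along the path was expected to cost energy in the 2-chlorophenyl member alone. The forecaster concluded that the difluoromethyl member would have the lower barrier, and it put a figure of its own on the gap.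

Here the level is ωB97M-V/def2-TZVP//B3LYP-D3(BJ)/def2-SVP in the gas phase, energies are told in electronic energy and a barrier is measured from the separated molecules, save where something else is named. The blind forecast that the difluoromethyl member would have the lower barrier holds: the barrier in electronic energy above the separated molecules at ωB97M-V/def2-TZVP//B3LYP-D3(BJ)/def2-SVP in the gas phase for the 2-chlorophenyl member, 22.5 kcal/mol, is higher than that for the difluoromethyl member, 17.3 kcal/mol. On the size of the difference, the blind forecast of 5.0 kcal/mol for the gap by which the difluoromethyl member would lie below the other, both barriers taken in electronic energy above the separated molecules at ωB97M-V/def2-TZVP//B3LYP-D3(BJ)/def2-SVP in the gas phase, came out 0.2 kcal/mol too small, which counts as a hit. Taken as one figure, the barrier in electronic energy above the separated molecules at ωB97M-V/def2-TZVP//B3LYP-D3(BJ)/def2-SVP in the gas phase of the 2-chlorophenyl member lies 5.2 kcal/mol above that of the difluoromethyl member.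

What do the two transition states look like? The bond orders are of Wiberg's kind, in the IAO basis, at B3LYP-D3(BJ)/def2-SVP. The group that was changed stands on C8, and the bond to ask about next is C4-C8. The two saddle points show lengths of 1.86 Å for C4-C8 and 2.07 Å for C2-O7 at the transition state of the difluoromethyl member and lengths of 1.88 Å for C4-C8 and 1.98 Å for C2-O7 at the transition state of the 2-chlorophenyl member. The two members are about the same in the C4-C8 distance and the share of its change in bond order that C4-C8 has made, all at the transition state.

That leaves C2-O7, the bond that closes onto the carbonyl oxygen. C2-O7 at the transition state of the 2-chlorophenyl member, 1.98 Å, is shorter than that bond at the transition state of the difluoromethyl member, 2.07 Å. The share of its change in bond order that C2-O7 has made at the transition state of the difluoromethyl member, 37%, is smaller than that at the transition state of the 2-chlorophenyl member, 44%. Within the difluoromethyl member, at the transition state of the difluoromethyl member, C4-C8 is further along than C2-O7. As for the place on the path, the transition state is central in both members.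

Where does the step end? The reaction energy in electronic energy between the separate, relaxed molecules of the two sides at ωB97M-V/def2-TZVP//B3LYP-D3(BJ)/def2-SVP in the gas phase for the difluoromethyl member, -11.2 kcal/mol, is lower than that for the 2-chlorophenyl member, -4.3 kcal/mol. Read at the method that supplied the geometries, the barrier in electronic energy above the separated molecules at B3LYP-D3(BJ)/def2-SVP in the gas phase for the 2-chlorophenyl member, 21.7 kcal/mol, is higher than that for the difluoromethyl member, 14.6 kcal/mol.

Which distance at the transition state goes with the barrier in this pair?

In this pair the lower barrier in electronic energy above the separated molecules at ωB97M-V/def2-TZVP//B3LYP-D3(BJ)/def2-SVP in the gas phase goes with the longer C2-O7 distance at the transition state.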